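What the forecaster could see was the pair of drawn structures, the list of bonds that change, the method and the medium. What it could not see was any energy, any length or any bond order from the calculation. The reactant `NC(=O)C1CC1O` carries a primary amide group and a hydroxyl group on neighbouring carbons of a three-membered ring. The product `NC1(O)CC1C=O` again has a three-membered ring, now with the amino and hydroxyl groups on one ring carbon and a formyl group on the next. In labelled form the step is `N[C:9](C1[CH2:1][CH:6]1[OH:8])=[O:3]>>N[C:9]1([OH:3])C([CH:6]=[O:8])[CH2:1]1`. The methylene carbon C1 changes partners: C6-C1 breaks and C1-C9 forms. The proton H8 changes oxygens: O8-H8 breaks and O3-H8 forms. On paper C6-O8 rises to a double bond and C9-O3 drops to a single bond. The six atoms H8, O8, C6, C1, C9 and O3 make up the loop in which all of this happens.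

The forecaster reasoned that the shift of a carbon to a carbonyl carbon, with no charge to assist it, would be costly in a neutral molecule. It thought that the amide carbon would be a poor place for C1 to arrive. The forecaster argued that the proton transfer should help somewhat, but that the cramped closed loop would still demand a large activation. The forecaster judged the step to be energetically unfavourable, so it expected a transition state close to the product in character. It therefore expected the new carbon-carbon contact to be advanced at the saddle point. The proton was expected to sit between the two oxygens, nearer to its destination.

The geometry comes first. At the saddle point of the calculation the carbon that migrates is found with C1-C9 measuring 2.23 Å at the transition state, against C1-C9 measuring 1.48 Å at the product end of the path. On that distance, the blind forecast of 2.05 Å for C1-C9 at the transition state was 0.18 Å too short. The bond that C1 leaves appears as C6-C1 measuring 2.27 Å, starting from C6-C1 measuring 1.49 Å at the reactant end of the path.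

The proton is the next question. The optimised saddle point has O3-H8 measuring 1.03 Å at the transition state and O8-H8 measuring 1.56 Å. The forecast of 1.25 Å for O3-H8 was 0.22 Å too long.

For the energy a convention is needed: the level is ωB97M-V/def2-TZVP//B3LYP-D3(BJ)/def2-SVP in the gas phase and the energies are given in electronic energy, unless something else is named; a barrier is counted from the minimum at the reactant end of the path. The climb to the six-membered loop comes out as a 55.4 kcal/mol barrier in electronic energy above the minimum at the reactant end of the path at ωB97M-V/def2-TZVP//B3LYP-D3(BJ)/def2-SVP in the gas phase. As for that height, the blind forecast of 48.0 kcal/mol for the barrier in electronic energy above the minimum at the reactant end of the path at ωB97M-V/def2-TZVP//B3LYP-D3(BJ)/def2-SVP in the gas phase was 7.4 kcal/mol too low. The two minima are separated by a reaction energy of 17.3 kcal/mol in electronic energy between the minima at the two ends of the path at ωB97M-V/def2-TZVP//B3LYP-D3(BJ)/def2-SVP in the gas phase.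

What remains is how far each bond has come at the saddle point, and for this a second convention applies: the bond orders are of Wiberg's kind, in the IAO basis and the charges are IAO charges, at B3LYP-D3(BJ)/def2-SVP. For the proton, O8-H8 has covered 83% of the way to its product bond order at the transition state, and O3-H8 has covered 82% of the way to its product bond order. Along the path O3-H8 and O8-H8 change together. For the carbon skeleton, C6-C1 has covered 72% of the way to its product bond order at the transition state, while C1-C9 has covered 33% of the way to its product bond order. Along the path C6-C1 changes before C1-C9, and along the path O3-H8 changes before C1-C9. The migrating carbon itself is described by C1 with a charge of -0.28 e at the reactant end of the path and C1 with a charge of -0.52 e at the transition state. The two carbon-oxygen bonds show a bond order of 1.63 for C6-O8 and a bond order of 1.24 for C9-O3. Over the whole loop, on average the four forming and breaking bonds stand at 68% of their change in bond order, with a synchronicity of 0.83 at the transition state. The path runs in one stage. On the position of the saddle point along the path, the blind forecast that the transition state would be late holds: this is a late transition state.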